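In `COC[C@@H:1]1[C:9](=O)[C:5](C)=[C:3]1C>>COC/[CH:1]=[C:3](/C)[C:5](C)=[C:9]=O`, the bond that has to break is C9-C1, which joins the carbonyl carbon C9 to C1, the ring carbon bearing the hydrogen and the methoxymethyl group. No pair of atoms that stands apart in the reactant becomes bonded, so the remaining change lies in the bond orders of the carbon skeleton. As drawn, C9-C5 rises to a double bond, C3-C1 rises to a double bond, and C5-C3 drops to a single bond. The reactant holds a four-membered ring of C1, C9, C5 and C3, with a methyl group on each of C5 and C3. The product holds an open chain of the same four carbons, and C9 carries double bonds to C5 and to its oxygen. The step drawn here, read from left to right, is an electrocyclic ring opening of a cyclobutenone to a vinylketene.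

The saddle point and the minima on both sides were optimised at B3LYP-D3(BJ)/def2-SVP, and every other level in this discussion is a single point on those geometries. The case is confined to this one saddle point, and the aim is to set out the numbers level by level, leaving aside any judgement between the levels. How high is the barrier at the level of the optimisation? What does each other level do to it? And what reaction energy does each level give?

Barriers are counted from the reactant at its lowest located minimum; unless something else is named they are given in electronic energy, in the gas phase, at B3LYP-D3(BJ)/def2-SVP. Two of the other levels share a functional and differ in basis set, and they are taken as a pair. For the first member of the pair, going from B3LYP-D3(BJ)/def2-SVP to M06-2X/6-31G(d)//B3LYP-D3(BJ)/def2-SVP, in electronic energy in the gas phase, raises the barrier, counted from the reactant at its lowest located minimum, by 3.1 kcal/mol. The second member comes next: going from B3LYP-D3(BJ)/def2-SVP to M06-2X/def2-TZVP//B3LYP-D3(BJ)/def2-SVP, in electronic energy in the gas phase, raises the barrier, counted from the reactant at its lowest located minimum, by 1.6 kcal/mol. The remaining level carries a functional of its own, and going from B3LYP-D3(BJ)/def2-SVP to ωB97X-D/def2-SVP//B3LYP-D3(BJ)/def2-SVP, in electronic energy in the gas phase, raises the barrier, counted from the reactant at its lowest located minimum, by 5.3 kcal/mol.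

With the shifts set out, the barriers themselves can be stated level by level. In the calculation, with the saddle point and the minima on both sides kept as optimised at B3LYP-D3(BJ)/def2-SVP, the barrier in electronic energy above the reactant at its lowest located minimum in the gas phase comes to 28.4 kcal/mol at B3LYP-D3(BJ)/def2-SVP, 29.4 kcal/mol at B3LYP/def2-SVP, 31.5 kcal/mol at M06-2X/6-31G(d), 30.0 kcal/mol at M06-2X/def2-TZVP and 33.7 kcal/mol at ωB97X-D/def2-SVP.

The two minima can now be set against each other directly. At the level of the optimisation, the step has a reaction energy in electronic energy between the separate, relaxed molecules of the two sides at B3LYP-D3(BJ)/def2-SVP in the gas phase that comes to 5.3 kcal/mol. Beside it stands a reaction energy in electronic energy between the separate, relaxed molecules of the two sides at B3LYP/def2-SVP//B3LYP-D3(BJ)/def2-SVP in the gas phase that comes to 6.7 kcal/mol. The pair that shares a functional has a reaction energy in electronic energy between the separate, relaxed molecules of the two sides at M06-2X/6-31G(d)//B3LYP-D3(BJ)/def2-SVP in the gas phase that comes to 6.4 kcal/mol, and then a reaction energy in electronic energy between the separate, relaxed molecules of the two sides at M06-2X/def2-TZVP//B3LYP-D3(BJ)/def2-SVP in the gas phase that comes to 4.2 kcal/mol. The remaining level closes the series with a reaction energy in electronic energy between the separate, relaxed molecules of the two sides at ωB97X-D/def2-SVP//B3LYP-D3(BJ)/def2-SVP in the gas phase that comes to 10.6 kcal/mol.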